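`C/[C:1](O)=[N:4]/[CH:3]=[CH2:9]`

Student: When I quote a barrier for this ring closure, how much does the number depend on the method behind it?

Tutor: Begin with the ring of atoms in which the bonds change. At the saddle point the reacting atoms C1, N4, C3 and C9 form a ring of four atoms. Read the open chain `C/[C:1](O)=[N:4]/[CH:3]=[CH2:9]` from one end to the other. C1 carries a methyl group and a hydroxyl group and is drawn with a double bond to N4. N4 is joined by a single bond to C3, and C3 is drawn with a double bond to the terminal methylene C9. In the product `C[C:1]1(O)[N:4]=[CH:3][CH2:9]1` the two ends of this chain are joined. C1-C9 forms. C3-C9 drops to a single bond. C3-N4 rises to a double bond. C1-N4 drops to a single bond. The methyl and hydroxyl groups stay on C1 throughout.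

The saddle point and the minima on both sides of it were optimised once, at B3LYP-D3(BJ)/def2-SVP, and every other method is a single point on those geometries. Before any number, the convention: unless something else is named, an energy here is an electronic energy at B3LYP-D3(BJ)/def2-SVP in the gas phase, and a barrier is counted from the minimum at the reactant end of the path.

How high is the climb at the geometry's own method, and what does each of the other methods make of it? The calculation gives a barrier of 50.8 kcal/mol in electronic energy above the minimum at the reactant end of the path at B3LYP-D3(BJ)/def2-SVP in the gas phase. With the dispersion term left out, it gives a barrier of 51.4 kcal/mol in electronic energy above the minimum at the reactant end of the path at B3LYP/def2-SVP//B3LYP-D3(BJ)/def2-SVP in the gas phase. Turning to the next functional, it gives a barrier of 51.9 kcal/mol in electronic energy above the minimum at the reactant end of the path at M06-2X/def2-TZVP//B3LYP-D3(BJ)/def2-SVP in the gas phase. The third functional yields a barrier of 49.8 kcal/mol in electronic energy above the minimum at the reactant end of the path at ωB97M-V/def2-TZVP//B3LYP-D3(BJ)/def2-SVP in the gas phase.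

What about the energy of the four-membered product against the open chain? The calculation finds a reaction energy of 16.8 kcal/mol in electronic energy between the minima at the two ends of the path at B3LYP-D3(BJ)/def2-SVP in the gas phase. The same functional taken by itself gives a reaction energy of 17.3 kcal/mol in electronic energy between the minima at the two ends of the path at B3LYP/def2-SVP//B3LYP-D3(BJ)/def2-SVP in the gas phase. Next comes a reaction energy of 13.5 kcal/mol in electronic energy between the minima at the two ends of the path at M06-2X/def2-TZVP//B3LYP-D3(BJ)/def2-SVP in the gas phase. Then comes a reaction energy of 11.4 kcal/mol in electronic energy between the minima at the two ends of the path at ωB97M-V/def2-TZVP//B3LYP-D3(BJ)/def2-SVP in the gas phase.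

Now your question proper: how much does the barrier move against the geometry's own method? As for dispersion, at B3LYP-D3(BJ)/def2-SVP, in electronic energy, the D3(BJ) dispersion term moves the barrier, counted from the minimum at the reactant end of the path, by 0.6 kcal/mol, which counts as about the same. By the calculation, going from B3LYP-D3(BJ)/def2-SVP to M06-2X/def2-TZVP//B3LYP-D3(BJ)/def2-SVP, in electronic energy in the gas phase, raises the barrier, counted from the minimum at the reactant end of the path, by 1.1 kcal/mol. Likewise, going from B3LYP-D3(BJ)/def2-SVP to ωB97M-V/def2-TZVP//B3LYP-D3(BJ)/def2-SVP, in electronic energy in the gas phase, moves the barrier, counted from the minimum at the reactant end of the path, by 1.0 kcal/mol, which counts as about the same.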